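`C[NH:7][C:9](=[O:4])[CH2:8][CH:2]=O`

Groups first, read off the drawing: N7 carries a methyl group and a hydrogen and is bonded to the carbonyl carbon C9, whose oxygen is O4; the methylene carbon C8 links C9 to the aldehyde carbon C2, which bears a hydrogen and its own carbonyl oxygen: `C[NH:7][C:9](=[O:4])[CH2:8][CH:2]=O>>[O:4]=[C:9]=[CH2:8].C[NH:7][CH:2]=O`. The class of this step gathers steps that start from one molecule, drawn from two public data sets and recomputed at one level, in each of which, as here, a carbon-nitrogen bond forms, a carbon-carbon bond breaks, a carbon-nitrogen bond breaks and a carbon-carbon single bond becomes a double bond. The class takes in which changing bonds share an atom and leaves out all else in a structure; in size the members go up to 10 non-hydrogen atoms.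

The reactant `C[NH:7][C:9](=[O:4])[CH2:8][CH:2]=O` is a single open chain, an amide at one end and an aldehyde at the other. In the step N7-C2 forms, C8-C2 breaks and N7-C9 breaks, and C8-C9 rises to a double bond. The atoms of these four bonds are N7, C9, C8 and C2; at the saddle point these four form a ring, with O4, the fifth labelled atom, outside it. The one chain has become two molecules. In the ketene `[CH2:8]=[C:9]=[O:4]`, C9 bears just C8 and O4, and C8 bears two hydrogens. In the formamide `C[NH:7][CH:2]=O`, C2 bears N7 in place of C8, and N7 bears C2 in place of C9.

In this class one molecule passes through the saddle point; level, geometries and harmonic frequencies: B3LYP-D3(BJ)/def2-SVP, gas phase; both barriers count from the minimum at the reactant end of the path. Vibrations keep half a quantum each even at absolute zero: the zero-point energy; its change on the way to the saddle point goes into the barrier. This step has an electronic barrier of 56.8 kcal/mol; with zero-point energy it stands at 55.5 kcal/mol: a correction of -1.3 kcal/mol. 387 of this class's steps give a median correction of -2.6 kcal/mol; their middle four fifths span -3.4 kcal/mol to -1.6 kcal/mol; the step told here lies over that range. On a further step of the class take 2.6 kcal/mol off the electronic barrier and keep a margin of 1.0 kcal/mol: that held in at least four of five counted steps. Applied here the rule yields 54.2 kcal/mol, the calculation 55.5 kcal/mol; that leaves 1.3 kcal/mol, which is outside the margin.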